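`[n:3]1nc2cc(C)nc([n:7]2[c:6]1-[c:9]1[cH:1]c(OC)cc[c:4]1[O:2]C)[CH3:8]`

A: The part that moves is the single bond C9-C6, the one link between a benzene ring and a fused pair of triazole and pyrimidine rings in `[n:3]1nc2cc(C)nc([n:7]2[c:6]1-[c:9]1[cH:1]c(OC)cc[c:4]1[O:2]C)[CH3:8]`.

B: What supplied the numbers we are about to read?

A: OrbMol v2 (a neural network potential) provided the coordinates and energies.

B: Which atoms flank that bond on each side?

A: Around C9-C6, C4 bears a methoxy group, C1 bears a hydrogen, N7 belongs to a fused ring and N3 is bare.

B: Read me the rest of the drawing, then.

A: O2 is the oxygen of that methoxy group, and H1 is the hydrogen on C1. A second methoxy group sits on the ring carbon bonded to C1. The triazole ring holds C6, N3 and N7, and it shares with the pyrimidine ring the bond from N7 to its neighbouring carbon. A methyl group sits on the other pyrimidine carbon bonded to N7, and H8 is one of its hydrogens. The pyrimidine ring carries a second methyl group as well.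

B: Two rings on one bond, with something on every edge. Can they pass each other at all, and what kind of step is that?

A: The step is a rotation about the bond linking two aromatic rings, through the flat form.

B: Which edge meets which when the rings line up?

A: At the saddle point C4 faces N3 and C1 faces N7. The torsion angle C4-C9-C6-N7 measures 162° at the transition state.

B: How far do the rings turn on the way?

A: The angle between the two ring planes goes from about 65° in the form it leaves to 12° at the saddle and to about 65° in the form it reaches.

B: Which contacts tighten at that point?

A: On the edge where C4 faces N3, the closest contact at the saddle point is O2···N3 at 2.54 Å. At the transition state, where C1 meets N7, H1···H8 is down to 1.84 Å.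

B: Does the link itself give way?

A: In the form it leaves C9-C6 is 1.47 Å, at the saddle point 1.49 Å, in the form it reaches 1.47 Å. The angle C4-C9-C6 passes from 120° through 121° at the saddle to 120°.

B: What does the passage cost?

A: Barriers start from the starting form, as gas-phase electronic energy. The path runs through a saddle point 20.4 kcal/mol above the start. The path started from one starting conformer.

B: Start and end carry one drawing, with every bond kept. Do their energies differ?

A: End minus start comes to 0.0 kcal/mol, and the two count as level.

B: What method stands behind these energies?

A: The potential approximates ωB97M-V/def2-TZVPD.

B: Does this path cover every way through?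

A: A second flat form, C4 beside N7, was left out.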